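`C=[C:2]([CH:9]=O)[CH:4](C)[CH3:5]`

Student: If I put one further methyl group on C4, what does that do to the barrier of this fragmentation?

Let us begin with what the drawings show. The hydrogen member is `C=[C:2]([CH:9]=O)[CH:4](C)[CH3:5]` and the methyl member is `C=[C:2]([CH:9]=O)[C:4](C)(C)[CH3:5]`. In both, C2 is part of a terminal double bond and carries the aldehyde carbon C9 and the saturated carbon C4. C4 carries the methyl carbon C5. In the hydrogen member C4 also carries one methyl group and one hydrogen; in the methyl member that hydrogen is replaced by a second methyl group. Comparing reactant and products, C4-C5 breaks, C2-C9 breaks and C5-C9 forms, which gives an allene and `CC=O`. The reacting atoms form a ring of four atoms at the transition state. The varied group sits directly on C4, an atom that gives up a bond.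

From the structures alone, a forecaster expected C4 to be short of electrons and partly unsaturated at the transition state. It reasoned that a second alkyl group on C4 would stabilise that character. The forecaster thought that the allene with the additional substituent would be the stabler product, and that part of this stabilisation would be felt at the transition state. It also expected the reactant with the tertiary group to be raised in energy. The forecaster therefore expected the methyl member to have the lower barrier, by a clear amount.

For the energies, what follows is electronic energy at B3LYP-D3/TZVP in the gas phase wherever nothing else is named, with each barrier counted from the reactant as the data set optimised it on its own. The energies are the RGD1 data set's own, at B3LYP-D3/TZVP; the set assigned each saddle point to its reaction with a trained classifier and reports no path followed from any of them at a DFT level; bond orders and charges are ours, at B3LYP-D3(BJ)/def2-SVP on the data set's geometries. As to which member it is, the blind forecast that the methyl member would have the lower barrier holds: the barrier in electronic energy at B3LYP-D3/TZVP in the gas phase (above the reactant as the data set optimised it on its own) for the methyl member, 86.6 kcal/mol, is lower than that for the hydrogen member, 95.1 kcal/mol. On the size of the difference: the blind forecast of 3.0 kcal/mol for the gap by which the methyl member would lie below the other, both barriers taken in electronic energy at B3LYP-D3/TZVP in the gas phase (above the reactant as the data set optimised it on its own), came out 5.5 kcal/mol too small. Put from one member to the other, the barrier in electronic energy at B3LYP-D3/TZVP in the gas phase (above the reactant as the data set optimised it on its own) of the methyl member lies 8.5 kcal/mol below that of the hydrogen member.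

Now the two transition states, one bond at a time. For what comes next, the charges are IAO charges and the bond orders are of Wiberg's kind, in the IAO basis, at B3LYP-D3(BJ)/def2-SVP on the data set's geometries. The bond that sits on the varied carbon is C4-C5, and here C4-C5 at the transition state of the hydrogen member, 2.41 Å, is shorter than that bond at the transition state of the methyl member, 2.46 Å. Within the hydrogen member, at the transition state of the hydrogen member, C4-C5 is further along than C2-C9, and at the transition state of the hydrogen member, C2-C9 is less advanced than C5-C9. Within the methyl member, at the transition state of the methyl member, C4-C5 is further along than C2-C9, and C5-C9 is further along than C2-C9 at the transition state of the methyl member. The new bond stands with C5-C9 at 1.91 Å at the transition state of the hydrogen member, against C5-C9 at 1.94 Å at the transition state of the methyl member. On the position of the saddle point, the transition state is central in both members. Turning to the charge on the varied carbon, the charge on C4 at the transition state of the hydrogen member, 0.03 e, is more negative than that at the transition state of the methyl member, 0.19 e. For the other quantities, the two members are about the same in the C2-C9 distance, the charge on C5, the charge on C2 and the charge on C9, all at the transition state. Finally the energy of the step as a whole: the reaction energy in electronic energy at B3LYP-D3/TZVP in the gas phase (between the molecules of the two sides, each as the data set optimised it on its own) for the methyl member, 30.9 kcal/mol, is lower than that for the hydrogen member, 33.9 kcal/mol.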